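The question is which bonds change in this step between two molecules, and how high its barrier is. In `C/[N:4]=[N+:9](\C)[N-:5]C(=O)C(F)(F)F.c1cc([C:8]#[CH:6])co1>>C[N:4]1[N:9](C)[N:5](C(=O)C(F)(F)F)[CH:6]=[C:8]1c1ccoc1`, as drawn, a methyl group sits on N4, a second methyl group sits on N9, and a trifluoroacetyl group sits on N5, bonded through its carbonyl carbon; on the other molecule, C8 carries a furan ring, bonded through a ring carbon that does not touch the ring oxygen, and C6 carries one hydrogen. As drawn, from left to right, this step is a 1,3-dipolar cycloaddition of an azimine to an alkyne. The azimine is an open chain of three nitrogens, N4, N9 and N5. N4 is doubly bonded to N9, N9 bears the formal positive charge, and N5, singly bonded to N9, bears the formal negative charge. The alkyne is a terminal one: C8 and C6 are joined by a triple bond. Its furan ring, of four carbons and one oxygen, holds none of the labelled atoms. Two bonds form: N4-C8 joins the methyl-bearing end of the chain to the alkyne carbon that carries the furan ring, and N5-C6 joins the acyl-bearing end of the chain to the alkyne carbon that carries the hydrogen. In the same step, N4-N9 drops to a single bond and C8-C6 drops to a double bond. At the saddle point the reacting atoms N4, N9, N5, C6 and C8 form a ring of five atoms. New in the product is a five-membered ring of three nitrogens and two carbons, drawn with no formal charges; N4 and N5 now each bear three single bonds, and the new double bond carries the furan ring on C8 and the hydrogen on C6. Both barriers are electronic energies in the gas phase, counted from the separated molecules, on geometries from B3LYP-D3(BJ)/def2-SVP. From B3LYP-D3(BJ)/def2-SVP to ωB97M-V/def2-TZVP this step's barrier goes from 6.2 kcal/mol to 12.4 kcal/mol: by +6.2 kcal/mol. In its class, 255 steps computed alike, the same change comes to +6.0 kcal/mol in the median and to between +3.8 kcal/mol and +7.3 kcal/mol in eight of ten: this step lies inside that span. The barrier at B3LYP-D3(BJ)/def2-SVP with the class's median added came within 2.2 kcal/mol of the barrier at ωB97M-V/def2-TZVP in eight of ten or more of these steps: allow for as much on a next step of the class. On this step itself 6.2 kcal/mol with the median added gives 12.2 kcal/mol, 0.2 kcal/mol from the 12.4 kcal/mol at ωB97M-V/def2-TZVP: within that allowance.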